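`O=C(C(F)(F)F)[c:8]1[c:9]([O:7][CH2:10][CH:12]=[CH2:1])[cH:6]c[cH:5][cH:4]1`

The reacting atoms of this ether sit on two adjacent carbons of a benzene ring. O7 joins ring carbon C9 to an allyl chain running through C10, C12 and C1. The neighbouring ring carbon C8 carries a trifluoroacetyl group and bears no hydrogen. The reaction as drawn is `O=C(C(F)(F)F)[c:8]1[c:9]([O:7][CH2:10][CH:12]=[CH2:1])[cH:6]c[cH:5][cH:4]1>>O=C(C(F)(F)F)[C@@:8]1([CH2:1][CH:12]=[CH2:10])[C:9](=[O:7])[CH:6]=C[CH:5]=[CH:4]1`. As drawn, from left to right, this step is a Claisen-type [3,3]-sigmatropic rearrangement of an allyl vinyl or allyl aryl ether, sulfide or amine. C8-C1 forms and O7-C10 breaks. C9-O7 rises to a double bond, C10-C12 rises to a double bond and C12-C1 drops to a single bond. In the product, C8 is a quaternary ring carbon holding both the new allyl group and the trifluoroacetyl group, and C9 is a ketone carbon. The transition state has a six-membered ring in the boat form.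

The forecaster reasoned that the group on C8 would block tautomerization of the product. It reasoned that the product would therefore keep its quaternary carbon and stay less stabilised than one that regains its benzene ring. It expected dipole repulsion between the two carbonyl groups to add to this cost. The forecaster concluded that the step should run uphill in energy. The forecaster assumed an intrinsic barrier for this class as its starting point. It reasoned that a boat should add to that barrier through eclipsing and a poorer alignment of the breaking and forming bonds. It argued that the trifluoroacetyl group should also add to it by lowering electron density at C8.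

Energies from here on follow one convention. The setting, unless another is named: electronic energy, ωB97M-V/def2-TZVP//B3LYP-D3(BJ)/def2-SVP, the gas phase, with a barrier measured from the reactant at its lowest located minimum. The climb to the saddle point comes to a barrier of 45.1 kcal/mol in electronic energy above the reactant at its lowest located minimum at ωB97M-V/def2-TZVP//B3LYP-D3(BJ)/def2-SVP in the gas phase. The blind forecast of 38.0 kcal/mol for the barrier in electronic energy above the reactant at its lowest located minimum at ωB97M-V/def2-TZVP//B3LYP-D3(BJ)/def2-SVP in the gas phase came out 7.1 kcal/mol too low.

Next comes the level of theory. On the geometries optimised at B3LYP-D3(BJ)/def2-SVP, the saddle point's and those of the minima on both sides, the barrier in electronic energy above the reactant at its lowest located minimum in the gas phase comes to 38.6 kcal/mol at B3LYP-D3(BJ)/def2-SVP, 41.9 kcal/mol at B3LYP/6-31G(d), 37.5 kcal/mol at B3LYP-D3(BJ)/6-31G(d), 42.4 kcal/mol at PBE0-D3(BJ)/def2-SVP and 45.1 kcal/mol at ωB97M-V/def2-TZVP. Set against the level of the geometries themselves, in electronic energy in the gas phase, the change from B3LYP-D3(BJ)/def2-SVP to B3LYP/6-31G(d)//B3LYP-D3(BJ)/def2-SVP raises the barrier, counted from the reactant at its lowest located minimum, by 3.3 kcal/mol. In a second comparison, in electronic energy in the gas phase, the change from B3LYP-D3(BJ)/def2-SVP to B3LYP-D3(BJ)/6-31G(d)//B3LYP-D3(BJ)/def2-SVP lowers the barrier, counted from the reactant at its lowest located minimum, by 1.1 kcal/mol. In a third, in electronic energy in the gas phase, the change from B3LYP-D3(BJ)/def2-SVP to PBE0-D3(BJ)/def2-SVP//B3LYP-D3(BJ)/def2-SVP raises the barrier, counted from the reactant at its lowest located minimum, by 3.8 kcal/mol.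

The step ends at the product. The path closes with an 11.1 kcal/mol reaction energy in electronic energy between the minima at the two ends of the path at ωB97M-V/def2-TZVP//B3LYP-D3(BJ)/def2-SVP in the gas phase. A separate count gives an 11.1 kcal/mol reaction energy in electronic energy between the reactant and the product, each at its lowest located minimum at ωB97M-V/def2-TZVP//B3LYP-D3(BJ)/def2-SVP in the gas phase. The blind forecast of 8.0 kcal/mol for the reaction energy in electronic energy between the reactant and the product, each at its lowest located minimum at ωB97M-V/def2-TZVP//B3LYP-D3(BJ)/def2-SVP in the gas phase came out 3.1 kcal/mol too low. The optimisation level returns a 13.5 kcal/mol reaction energy in electronic energy between the minima at the two ends of the path at B3LYP-D3(BJ)/def2-SVP in the gas phase.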